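Here is the step on the board today, read from left to right: `c1cc(-[c:13]2[c:12]([O:3][CH2:9][CH:5]=[CH2:7])[cH:10][cH:4][cH:11][cH:6]2)co1>>c1cc([C@@:13]2([CH2:7][CH:5]=[CH2:9])[C:12](=[O:3])[CH:10]=[CH:4][CH:11]=[CH:6]2)co1`. The forecaster reasoned that C13 would end up as a quaternary carbon in a cyclohexadienone ring.

Read the drawing with me. O3 is bonded to C12 and carries the allyl chain C9, C5, C7, with the double bond between C5 and C7. C13 is the ring neighbour of C12 and bears the furyl group. On the right, C13 bears both the furyl group and C7 of the allyl chain. C13-C7 forms and O3-C9 breaks. C12-O3 rises to a double bond, and so does C9-C5, while C5-C7 drops to a single bond. In the ring, C13-C12, C6-C13, C12-C10 and C4-C11 each drop to a single bond, and C10-C4 and C11-C6 each rise to a double bond.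

As drawn, from left to right, this step is a Claisen-type [3,3]-sigmatropic rearrangement of an allyl vinyl or allyl aryl ether, sulfide or amine.

The ring at the transition state has six atoms, and they lie roughly as in the boat form of cyclohexane, not as in its chair form.

So what did the forecaster make of all this? The forecaster argued that the step should cost energy because the benzene ring would be sacrificed and only a carbonyl gained in return. It reasoned that a boat would be the less favourable geometry because of eclipsing along the allyl fragment and poorer orbital overlap. The forecaster expected the furyl group at C13 to stand in the way of C7 on its approach. The forecaster judged that these costs would all go into its figure for the barrier.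

And the two bonds at the saddle point? The forecaster expected C13-C7 to be still unbonded there. It expected O3-C9 to be stretched past a normal single bond with the fragments still held together.

What about the position of the transition state on the path? A step that costs energy should have a transition state shifted somewhat toward the product. The forecaster assumed a loose, asynchronous character that would keep the forming bond long. The forecaster weighed the two against each other and concluded that the transition state would be central.

Now to the calculation. What follows is electronic energy at ωB97M-V/def2-TZVP on geometries from B3LYP-D3(BJ)/def2-SVP in the gas phase wherever nothing else is named, with each barrier counted from the minimum at the reactant end of the path. For this step it arrives at a 42.0 kcal/mol barrier in electronic energy above the minimum at the reactant end of the path at ωB97M-V/def2-TZVP//B3LYP-D3(BJ)/def2-SVP in the gas phase. The blind forecast of 37.0 kcal/mol for the barrier in electronic energy above the minimum at the reactant end of the path at ωB97M-V/def2-TZVP//B3LYP-D3(BJ)/def2-SVP in the gas phase lies 5.0 kcal/mol under the calculated value. Next comes a 12.9 kcal/mol reaction energy in electronic energy between the minima at the two ends of the path at ωB97M-V/def2-TZVP//B3LYP-D3(BJ)/def2-SVP in the gas phase.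

How far apart are the reacting atoms at the saddle point? Start with the bond that must break. The reactant has O3-C9 at 1.44 Å at the reactant end of the path, and the optimised saddle point has O3-C9 at 2.48 Å at the transition state. The forecast of 2.00 Å for O3-C9 is 0.48 Å shorter than the calculated value.

Now the new bond. The saddle point has C13-C7 at 2.37 Å, and the product has C13-C7 at 1.59 Å at the product end of the path. The blind forecast of 2.20 Å for C13-C7 at the transition state is 0.17 Å shorter than the calculated value.

What motion carries the molecule across? The saddle point has a single imaginary frequency of 207i cm-1. Of the stretching of the two forming and breaking bonds in the imaginary mode, C13-C7 makes up 55%. Equally, of the stretching of the two forming and breaking bonds in the imaginary mode, O3-C9 makes up 45%.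

You will want the electrons too. By bond order is meant the Wiberg bond order in the IAO basis, by charge the IAO charge, at B3LYP-D3(BJ)/def2-SVP. For the oxygen, the calculation sets -0.38 e on O3 at the reactant end of the path beside -0.48 e on O3 at the transition state. At one end of the allyl chain stands -0.04 e on C9 at the reactant end of the path beside -0.19 e on C9 at the transition state. At the other end stands -0.28 e on C7 at the reactant end of the path beside -0.20 e on C7 at the transition state.

Turn to the bonds at the saddle point. The two drawn as changing appear as O3-C9 with a bond order of 0.14 and C13-C7 with a bond order of 0.29. The allyl chain shows C9-C5 with a bond order of 1.60 next to C5-C7 with a bond order of 1.40. The carbonyl bond appears as C12-O3 with a bond order of 1.53. Around the ring you find C13-C12 with a bond order of 1.10, C6-C13 with a bond order of 1.25 and C12-C10 with a bond order of 1.16, and then C10-C4 with a bond order of 1.61 and C11-C6 with a bond order of 1.58.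

How does the change run? Along the path the bonds change in one stage. O3-C9 is further along than C13-C7 at the transition state. O3-C9 has covered 85% of the way to its product bond order at the transition state, while C13-C7 has covered 32% of the way to its product bond order. On average the two forming and breaking bonds stand at 58% of their change in bond order.

Where on the path does this put the saddle point? The blind forecast that the transition state would be central holds: the transition state is central.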